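`C[C:9](=[O:5])[NH2:1].C=[C:6](C)[CH2:2][NH2:4]`

What can be said of this step before any number is known? The forecaster thought at once of a ring of six atoms through which a carbon and a hydrogen would travel in one move. It reasoned that the costly part should be the cleavage of a strong carbon-carbon single bond between an alkyl carbon and an alkenyl carbon. The forecaster argued that the terminal double bond next to C6 would stay untouched, so that C6 would migrate as a vinyl group and would get none of the help that an allyl end receives. The forecaster judged that the amide carbon should accept a new carbon only reluctantly, since the lone pair of its nitrogen was thought to blunt the carbonyl group. The hydrogen shift from nitrogen to oxygen was expected to be the easiest part. From all this the forecaster concluded that the barrier would be very high, and that bond reorganisation should govern it. The transition state was expected to be central, with C2-C6 stretched beyond its usual length and with H4 pictured about midway on its journey to oxygen.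

Who is who has to be fixed before anything is checked: partner A is `C=[C:6](C)[CH2:2][NH2:4]`, which bears C2, N4, C6 and H4, and partner B is `C[C:9]([NH2:1])=[O:5]`, which bears N1, O5 and C9. As drawn, C2-C6 breaks and C6-C9 forms, while N4-H4 breaks and H4-O5 forms. What remains of the amine is `C=N`, and the amide carbon ends up in `C=C(C)C(C)(N)O`.

How long is the breaking carbon-carbon bond at the saddle point? The optimised path has C2-C6 measuring 1.52 Å at the reactant end of the path, and further on C2-C6 measuring 2.03 Å at the transition state. The forecast of 2.15 Å for C2-C6 came out 0.12 Å too long, which counts as a hit.

Where is the hydrogen at that moment? The geometry shows N4-H4 measuring 1.03 Å at the reactant end of the path, then N4-H4 measuring 1.09 Å at the transition state and H4-O5 measuring 1.50 Å. On the bond from nitrogen to hydrogen, the forecast of 1.30 Å for N4-H4 came out 0.21 Å too long.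

Lengths alone do not tell how far each bond has changed, and a convention is needed for that: by bond order is meant the Wiberg bond order in the IAO basis, by charge the IAO charge, at B3LYP-D3(BJ)/def2-SVP. In that measure C2-C6 stands at 58% of its change in bond order at the transition state, and C6-C9 stands at 64% of its change in bond order. For the hydrogen, N4-H4 stands at 25% of its change in bond order, and H4-O5 stands at 24% of its change in bond order. The sequence is given as well: along the path N4-H4 lags behind C2-C6. Over the whole set, on average the four forming and breaking bonds stand at 42% of their change in bond order at the transition state. As to the place of the saddle point on the path, the blind forecast that the transition state would be central holds: the saddle point is central.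

How high is the climb, and from where is it counted? The convention comes first: barriers are counted from the separated molecules; unless something else is named they are given in electronic energy, in the gas phase, at ωB97M-V/def2-TZVP//B3LYP-D3(BJ)/def2-SVP. What does each molecule pay to reach its shape at the saddle point? In the calculation, the 68.4 kcal/mol of electronic energy to distort partner A, the 35.1 kcal/mol of electronic energy to distort partner B and the electronic interaction energy of -40.3 kcal/mol between them add up to the barrier of 63.2 kcal/mol in electronic energy above the separated molecules at B3LYP-D3(BJ)/def2-SVP in the gas phase. The energy refined on that same geometry is a barrier of 72.0 kcal/mol in electronic energy above the separated molecules at ωB97M-V/def2-TZVP//B3LYP-D3(BJ)/def2-SVP in the gas phase. The blind forecast of 62.0 kcal/mol for the barrier in electronic energy above the separated molecules at ωB97M-V/def2-TZVP//B3LYP-D3(BJ)/def2-SVP in the gas phase came out 10.0 kcal/mol too low.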